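Start at the reactant end, with every bond still as drawn, and ask only what the drawing itself can tell. The reactant is `C=N[C@@H:4]1[CH-:2][N+:6]1=[CH2:1]`. It holds a ring of three atoms as drawn: C4, C2 and N6. C2 carries a formal negative charge, N6 a formal positive one, and N6 is doubly bonded to the methylene carbon C1 outside the ring. C4 also bears an imine nitrogen with its own methylene end. The product is `C=N/[CH:4]=[CH:2]\[N:6]=[CH2:1]`, an open chain with no formal charges.

What has to happen between these two drawings? C4-N6 breaks, and that opens the ring. C4-C2 rises to a double bond. C1-N6 is drawn double on both sides, so the drawings say nothing about it. One bond breaks and none forms.

That leaves questions which the drawings do not settle. How high is the climb out of the ring? Where on the way does the top lie? How far has C4-N6 come apart at the points that matter? Does the opening go through in one go or with a halt?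

Before any number can be read, its conventions have to be known. On the energies: energies are given in electronic energy at B3LYP-D3(BJ)/def2-SVP in the gas phase, unless something else is named, and a barrier is counted from the minimum at the reactant end of the path. On the bonds: by bond order is meant the Wiberg bond order in the IAO basis.

Now the top of the path. What needs to be known there is the length of the ring bond and the price of stretching it, and the calculation finds that at 25% of the stretch of the path in which the bonds change the electronic energy at B3LYP-D3(BJ)/def2-SVP in the gas phase is 7.1 kcal/mol above the minimum at the reactant end of the path, with C4-N6 at 1.77 Å (bond order 0.55). Is this point the saddle? Yes: the transition state comes at 25% of the stretch of the path in which the bonds change. The reacting atoms form a ring of three atoms there. As a verdict on its position, judged by how far the bond changes have come, the transition state is early.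

A sceptic asks next whether the height depends on the method. The path's own value is a barrier in electronic energy above the minimum at the reactant end of the path at B3LYP-D3(BJ)/def2-SVP in the gas phase that comes to 7.1 kcal/mol. A single-point energy on the same geometry yields a barrier in electronic energy above the minimum at the reactant end of the path at ωB97M-V/def2-TZVP//B3LYP-D3(BJ)/def2-SVP in the gas phase that comes to 8.7 kcal/mol.

Past the saddle, the thing to watch is still the gap between C4 and N6. Where does the ring bond reach the midpoint of its change? Computed along the path, C4-N6 is half changed at 34% of the stretch of the path in which the bonds change.

Look then at the middle of the stretch, and ask what is left of the bond and where the energy stands relative to the start: at 51% of the stretch of the path in which the bonds change the electronic energy at B3LYP-D3(BJ)/def2-SVP in the gas phase is 4.6 kcal/mol below the minimum at the reactant end of the path, with C4-N6 at 2.00 Å (bond order 0.22).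

Is there a halt anywhere, a second hump to cross? On this, the path has a single stage.

What remains is the product end. The quantities to check are the distance between the two former ring partners and the energy of the open chain, and the computed path shows that at 99% of the stretch of the path in which the bonds change the electronic energy at B3LYP-D3(BJ)/def2-SVP in the gas phase is 37.2 kcal/mol below the minimum at the reactant end of the path, with C4-N6 at 2.26 Å (bond order 0.05).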